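`[CH:3]#[N+:1][O-:9].C[C:5](C)=[CH2:7]>>C[C:5]1(C)[O:9][N:1]=[CH:3][CH2:7]1`

`Clc1cccc([C:3]#[N+:1][O-:9])c1.C[C:5](C)=[CH2:7]>>C[C:5]1(C)[O:9][N:1]=[C:3](c2cccc(Cl)c2)[CH2:7]1`

As drawn, from left to right, either reaction is a 1,3-dipolar cycloaddition of a nitrile oxide to an alkene.

The hydrogen member and the 3-chlorophenyl member share one alkene and one three-atom chain. The alkene carries two methyl groups on C5, and C7 is its bare methylene end. The chain runs C3, N1, O9: a triple bond joins C3 to N1, N1 bears a formal positive charge and O9 a formal negative one. In both members two new bonds form: C3-C7 at one end of the chain and O9-C5 at the other. Nothing comes apart as drawn. C3-N1 drops to a double bond and C7-C5 drops to a single bond. The one change between the members is the group on C3. The hydrogen member has a plain hydrogen there. The 3-chlorophenyl member has a benzene ring bonded to C3 through one ring carbon, with a chlorine at the meta position of that ring. The changed group therefore sits directly on an atom that gains a bond, and its chlorine lies further off, out on the ring. Each product is a five-membered ring of C5, O9, N1, C3 and C7, with the two methyl groups still on C5 and a double bond between N1 and C3. The group on C3 stays in place in each product.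

Either member's barrier starts from the separated molecules; a gap is called only where it is larger than 1.0 kcal/mol; the energies at both levels rest on the geometries optimised at B3LYP-D3(BJ)/def2-SVP; the barriers are given in electronic energy, in the gas phase. At B3LYP/def2-SVP, the hydrogen member has a barrier of 14.7 kcal/mol and the 3-chlorophenyl member one of 14.8 kcal/mol: 0.1 kcal/mol apart, and so too close to call. The hydrogen member's barrier stands at 9.6 kcal/mol and the 3-chlorophenyl member's at 7.7 kcal/mol at B3LYP-D3(BJ)/def2-SVP: the two lie 1.9 kcal/mol apart, and the 3-chlorophenyl member has the lower barrier. Set against B3LYP/def2-SVP, B3LYP-D3(BJ)/def2-SVP moves the hydrogen member's barrier by -5.1 kcal/mol and the 3-chlorophenyl member's by -7.1 kcal/mol; the gap between the two, counted as the 3-chlorophenyl member's barrier less the hydrogen member's, changes from +0.1 kcal/mol to -1.9 kcal/mol, by 2.0 kcal/mol. With 781 pairs of 884 reactions of this class counted, the same change of level moves a barrier by 7.6 kcal/mol in the median and a pair's gap by 0.5 kcal/mol, sizes without sign; eight of ten gaps move by 1.2 kcal/mol or less; among the 420 pairs with a called gap at B3LYP/def2-SVP the order is the same at B3LYP-D3(BJ)/def2-SVP for 353, the other way round for 8 and too close to call for 59; this pair is among those counted. As for a further pair of this class, the gap at B3LYP-D3(BJ)/def2-SVP is estimated as the gap at B3LYP/def2-SVP, plus or minus 1.2 kcal/mol in eight cases of ten; the barriers themselves move at least twice as far: 7.6 kcal/mol in the median against 0.5 kcal/mol; how true either level is lies outside these numbers. This pair's gap moves by 2.0 kcal/mol, beyond the allowance of 1.2 kcal/mol; at B3LYP/def2-SVP the two are too close to call; at B3LYP-D3(BJ)/def2-SVP the 3-chlorophenyl member has the lower barrier.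

How often such an estimate holds was counted on some computed cases of the class; for further cases it may hold less often.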